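`Br/[CH:4]=[CH:7]/[CH:2]=[CH2:1].CC(=O)/[CH:8]=[CH:3]/Cl`

How high is the barrier to the six-membered ring when the group on C4 of the diene changes, and which other quantity changes from member to member along with it?

Let us start from the drawings and take the reaction as a whole. The bromo member can stand as the model: `Br/[CH:4]=[CH:7]/[CH:2]=[CH2:1].CC(=O)/[CH:8]=[CH:3]/Cl>>CC(=O)[C@H:8]1[CH2:1][CH:2]=[CH:7][C@H:4](Br)[C@@H:3]1Cl`. One molecule is the diene `[CH2:1]=[CH:2]/[CH:7]=[CH:4]/Br`, the other is the chlorinated ketone `CC(=O)/[CH:8]=[CH:3]/Cl`, and that second molecule is the same in all five members. The labels also stay the same from member to member. Two bonds form, C1-C8 and C4-C3, and the reacting atoms make a ring of six atoms at the transition state. No bond breaks as drawn. C2-C7 rises to a double bond, while C1-C2, C7-C4 and C8-C3 each drops to a single bond. C1 is the methylene end of the diene, and it joins C8, the carbon that bears the acetyl group. C4 is the other end of the diene, and it joins C3, the carbon that bears chlorine.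

What differs sits at one place, the group on C4. Beside the bromo diene stand the methyl member `[CH2:1]=[CH:2]/[CH:7]=[CH:4]/C`, the cyano member `[CH2:1]=[CH:2]/[CH:7]=[CH:4]/C#N`, the chloro member `[CH2:1]=[CH:2]/[CH:7]=[CH:4]/Cl` and the fluoro member `[CH2:1]=[CH:2]/[CH:7]=[CH:4]/F`. That group stands directly on a carbon that takes up a new bond, and in the product it sits next to C3 on the ring. The drawings sort the members by the atom attached to C4. Bromo, chloro and fluoro attach through a halogen atom, while methyl and cyano attach through carbon. In the cyano group that carbon has a triple bond to nitrogen, and in the methyl group it carries three hydrogens.

Two things are open now. How high is each barrier, and what changes alongside it?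

One convention before any heights: the level is ωB97M-V/def2-TZVP//B3LYP-D3(BJ)/def2-SVP in the gas phase and the energies are given in electronic energy, unless something else is named; a barrier is counted from the separated molecules. Start with the bromo and methyl members, where the barrier in electronic energy above the separated molecules at ωB97M-V/def2-TZVP//B3LYP-D3(BJ)/def2-SVP in the gas phase for the bromo member, 17.5 kcal/mol, and that for the methyl member, 17.3 kcal/mol, are about the same. Turning to the cyano and chloro members, the barrier in electronic energy above the separated molecules at ωB97M-V/def2-TZVP//B3LYP-D3(BJ)/def2-SVP in the gas phase for the cyano member, 18.5 kcal/mol, and that for the chloro member, 17.6 kcal/mol, are about the same. The fluoro member comes with a barrier for the fluoro member of 17.5 kcal/mol in electronic energy above the separated molecules at ωB97M-V/def2-TZVP//B3LYP-D3(BJ)/def2-SVP in the gas phase. The spread across the members comes out as a range of 1.2 kcal/mol between the lowest and the highest value of the barrier in electronic energy above the separated molecules at ωB97M-V/def2-TZVP//B3LYP-D3(BJ)/def2-SVP in the gas phase in the series.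

Now take the other quantities one at a time, beginning with the whole step from the two molecules to the ring. The bromo member has a reaction energy for the bromo member of -48.2 kcal/mol in electronic energy between the separate, relaxed molecules of the two sides at ωB97M-V/def2-TZVP//B3LYP-D3(BJ)/def2-SVP in the gas phase. For the methyl member the calculation has a reaction energy for the methyl member of -45.9 kcal/mol in electronic energy between the separate, relaxed molecules of the two sides at ωB97M-V/def2-TZVP//B3LYP-D3(BJ)/def2-SVP in the gas phase. The cyano member comes with a reaction energy for the cyano member of -43.5 kcal/mol in electronic energy between the separate, relaxed molecules of the two sides at ωB97M-V/def2-TZVP//B3LYP-D3(BJ)/def2-SVP in the gas phase. Next stands the chloro member, with a reaction energy for the chloro member of -47.1 kcal/mol in electronic energy between the separate, relaxed molecules of the two sides at ωB97M-V/def2-TZVP//B3LYP-D3(BJ)/def2-SVP in the gas phase. The fluoro member carries a reaction energy for the fluoro member of -47.7 kcal/mol in electronic energy between the separate, relaxed molecules of the two sides at ωB97M-V/def2-TZVP//B3LYP-D3(BJ)/def2-SVP in the gas phase.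

Let us go back to the saddle point itself. One more convention belongs here, ahead of the charges: charges are IAO charges and bond orders are Wiberg bond orders in the IAO basis, at B3LYP-D3(BJ)/def2-SVP. Where on the path does the saddle point stand? In the calculation, the transition state is early in all five members.

Each of the two new bonds has its own distance at that point. How long is C4-C3, the bond at the carbon that carries the varied group? In rising order of the length of C4-C3 at the transition state: the fluoro member, 2.12 Å, and the methyl member, 2.13 Å, and the chloro member, 2.14 Å, and the bromo member, 2.15 Å, about the same; the cyano member, 2.21 Å. And how long is C1-C8, at the methylene end of the diene? In rising order of the length of C1-C8 at the transition state: the cyano member, 2.25 Å; the bromo member, 2.32 Å, and the chloro member, 2.33 Å, about the same; the fluoro member, 2.37 Å, and the methyl member, 2.39 Å, about the same.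

One quantity remains, and it belongs to the atom that carries the group. What charge sits on C4? In rising order of the charge on C4 at the transition state: the bromo member, -0.18 e, and the cyano member, -0.17 e, about the same; the chloro member, -0.12 e; the methyl member, -0.08 e; the fluoro member, 0.18 e.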